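`O=C[C@H:1]1[CH2:8][C:2](c2ccccc2)=[N:5]1`

Two groups stand on the ring as drawn, a formyl group on C1 and a phenyl group on C2, with an unsubstituted methylene, C8, next to each of them: `O=C[C@H:1]1[CH2:8][C:2](c2ccccc2)=[N:5]1>>O=C/[CH:1]=[N:5]/[C:2](c1ccccc1)=[CH2:8]`. As drawn, from left to right, this step is a four-electron ring opening of a 1-azetine. The ring of the reactant has four members, C1, C8, C2 and N5 in that order, and holds one double bond, between C2 and N5. C1 is a saturated carbon and the one stereocentre of the molecule; it bears a hydrogen and the formyl group and is bonded to N5 and C8. C8 bears two hydrogens, and C2 bears the phenyl group beyond its ring bonds. N5 bears nothing outside the ring. The formyl group stands directly on one end of the bond that breaks, and the phenyl group on the carbon next to its other end. Of the four ring bonds, C8-C1 breaks, and the three that remain make an open chain that runs C1, N5, C2, C8. N5-C1 rises to a double bond, C8-C2 rises to a double bond, and C2-N5 drops to a single bond. In the product C1 keeps its hydrogen and its formyl group but is no longer a stereocentre, C2 keeps the phenyl group, and C8 is a terminal methylene. No hydrogen changes its carbon. The carbon-oxygen double bond of the formyl group and the phenyl ring are drawn alike on both sides of the arrow. Reactant and product are isomers. The geometries come from B3LYP-D3(BJ)/def2-SVP; the barriers, electronic energies in the gas phase, count from the reactant at its lowest located minimum. From B3LYP-D3(BJ)/def2-SVP to B3LYP-D3(BJ)/def2-TZVP this step's barrier goes from 31.8 kcal/mol to 30.4 kcal/mol: by -1.4 kcal/mol. Over 328 steps of the class, computed alike, that change has a median of -1.3 kcal/mol; its middle eight tenths run from -1.7 kcal/mol to -0.7 kcal/mol: this step lies inside that span. For a next step of this class computed alike: add the class's median to the barrier at B3LYP-D3(BJ)/def2-SVP and allow for 0.6 kcal/mol: so near the sum came to the barrier at B3LYP-D3(BJ)/def2-TZVP in eight of ten or more of these steps. Tried on this step: 30.5 kcal/mol expected, 30.4 kcal/mol found at B3LYP-D3(BJ)/def2-TZVP: off by 0.1 kcal/mol, inside the allowance.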